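A: Start from `C=[N+:3]1[C@@H:6](O)[C@:4]2(N)[CH-:5][C@H:8]12`. N3 is an iminium nitrogen carrying an exocyclic methylene group, and it is bonded to both C6 and C8. C6 bears the hydroxyl group, C4 bears the amino group, and C5 is the carbanion carbon sitting between C4 and C8.

B: So C4, C5 and C8 make a three-membered ring, and N3, C6, C4 and C8 a four-membered one, sharing an edge. What does the product keep of that?

A: Neither ring. In `C=[N:3]/[CH:8]=[CH:5]/[C:4](N)=[CH:6]/O` the chain is open. C4-C8 breaks and C6-N3 breaks, both in the same step. C8-C5 rises to a double bond and C4-C6 rises to a double bond. The formal charges on N3 and C5 are gone as drawn.

B: Two ring bonds given up across a single saddle point, then. How high is it, and how does that height depend on the level chosen?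

A: The convention comes before any energy: what follows is electronic energy at B3LYP-D3(BJ)/def2-SVP in the gas phase wherever nothing else is named, with each barrier counted from the minimum at the reactant end of the path. The saddle point and the minima on both sides were optimised at B3LYP-D3(BJ)/def2-SVP; every other level is a single point on those geometries.

B: Take the shifts by level. What happens at the level nearest in name?

A: There, in electronic energy in the gas phase, the change from B3LYP-D3(BJ)/def2-SVP to B3LYP/def2-SVP//B3LYP-D3(BJ)/def2-SVP moves the barrier, counted from the minimum at the reactant end of the path, by 0.2 kcal/mol, which counts as about the same.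

B: And with the other basis set?

A: For the next level, in electronic energy in the gas phase, the change from B3LYP-D3(BJ)/def2-SVP to M06-2X/def2-TZVP//B3LYP-D3(BJ)/def2-SVP raises the barrier, counted from the minimum at the reactant end of the path, by 1.1 kcal/mol. For the remaining one, in electronic energy in the gas phase, the change from B3LYP-D3(BJ)/def2-SVP to ωB97M-V/def2-TZVP//B3LYP-D3(BJ)/def2-SVP moves the barrier, counted from the minimum at the reactant end of the path, by 0.2 kcal/mol, which counts as about the same.

B: Now the heights themselves, in that order.

A: For this ring opening, on the geometries optimised at B3LYP-D3(BJ)/def2-SVP, the saddle point's and those of the minima on both sides, the barrier in electronic energy above the minimum at the reactant end of the path in the gas phase comes to 16.6 kcal/mol at B3LYP-D3(BJ)/def2-SVP, 16.4 kcal/mol at B3LYP/def2-SVP, 17.7 kcal/mol at M06-2X/def2-TZVP and 16.8 kcal/mol at ωB97M-V/def2-TZVP.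

B: What about the energy set free between the two minima?

A: The geometry's own level yields a reaction energy of -79.9 kcal/mol in electronic energy between the minima at the two ends of the path at B3LYP-D3(BJ)/def2-SVP in the gas phase. Next stands a reaction energy of -81.1 kcal/mol in electronic energy between the minima at the two ends of the path at B3LYP/def2-SVP//B3LYP-D3(BJ)/def2-SVP in the gas phase. The third entry is a reaction energy of -78.0 kcal/mol in electronic energy between the minima at the two ends of the path at M06-2X/def2-TZVP//B3LYP-D3(BJ)/def2-SVP in the gas phase. The series closes with a reaction energy of -78.9 kcal/mol in electronic energy between the minima at the two ends of the path at ωB97M-V/def2-TZVP//B3LYP-D3(BJ)/def2-SVP in the gas phase.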